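`C[C:2](=[CH2:9])[O:3][CH2:4]/[CH:8]=[CH:6]/c1cccc(Cl)c1`

Read from the structures as drawn, the ether carries a methyl group on C2, the carbon that also bears O3 and the methylene end C9. C4 is a plain methylene joined to O3, and C6, the alkene carbon bonded to C8, holds a chlorinated phenyl ring. The step as drawn is `C[C:2](=[CH2:9])[O:3][CH2:4]/[CH:8]=[CH:6]/c1cccc(Cl)c1>>C[C:2]([CH2:9][C@@H:6](c1cccc(Cl)c1)[CH:8]=[CH2:4])=[O:3]`. As drawn, from left to right, this step is a Claisen-type [3,3]-sigmatropic rearrangement of an allyl vinyl or allyl aryl ether, sulfide or amine. C9-C6 forms and O3-C4 breaks. C2-O3 and C4-C8 each rise to a double bond, while C9-C2 and C8-C6 each drop to a single bond. At the transition state the reacting atoms form a ring of six atoms, arranged as a boat.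

From the structures one would expect a clearly downhill step, with a weak carbon-oxygen single bond and an enol ether traded for a carbon-oxygen double bond and a carbon-carbon single bond. The forecaster reasoned that the methyl on C2 would give a ketone rather than an aldehyde and would strengthen the carbonyl. It argued that the ring on C6 would lose its conjugation with the alkene, and that this loss should take back part of the energy released. For the barrier, the forecaster reasoned that the ring on C6 and the methyl on C2 would each stabilize one end of the array, and that a chair path would then sit somewhat below the unsubstituted parent. It expected the boat path to pay an added penalty over the chair from eclipsing and poorer orbital overlap.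

Unless something else is named, an energy here is an electronic energy at ωB97M-V/def2-TZVP on geometries from B3LYP-D3(BJ)/def2-SVP in the gas phase and a barrier is counted from the reactant at its lowest located minimum. The starting figure for this saddle point is a barrier of 35.7 kcal/mol above the reactant at its lowest located minimum, in electronic energy at ωB97M-V/def2-TZVP//B3LYP-D3(BJ)/def2-SVP in the gas phase. On the height of the saddle point, the blind forecast of 32.0 kcal/mol for the barrier in electronic energy above the reactant at its lowest located minimum at ωB97M-V/def2-TZVP//B3LYP-D3(BJ)/def2-SVP in the gas phase lies 3.7 kcal/mol under the calculated value.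

The next kind of energy places the same saddle point at a barrier of 34.0 kcal/mol above the reactant at its lowest located minimum, in electronic energy with zero-point energy at ωB97M-V/def2-TZVP//B3LYP-D3(BJ)/def2-SVP in the gas phase. Next along comes a barrier of 33.7 kcal/mol above the reactant at its lowest located minimum, in enthalpy at ωB97M-V/def2-TZVP//B3LYP-D3(BJ)/def2-SVP in the gas phase. The free energy of activation is the free energy of the transition state minus that of the reactant, the energy term that enters the rate constant. The first such value is a barrier of 35.3 kcal/mol above the reactant at its lowest located minimum, in free energy (harmonic, 1 atm) at ωB97M-V/def2-TZVP//B3LYP-D3(BJ)/def2-SVP in the gas phase. Its counterpart for the other standard state is a barrier of 35.3 kcal/mol above the reactant at its lowest located minimum, in free energy (harmonic, 1 M) at ωB97M-V/def2-TZVP//B3LYP-D3(BJ)/def2-SVP in the gas phase. A different handling of the low modes brings a barrier of 34.8 kcal/mol above the reactant at its lowest located minimum, in free energy (low modes after Grimme, 1 atm) at ωB97M-V/def2-TZVP//B3LYP-D3(BJ)/def2-SVP in the gas phase. The remaining combination is a barrier of 34.8 kcal/mol above the reactant at its lowest located minimum, in free energy (low modes after Grimme, 1 M) at ωB97M-V/def2-TZVP//B3LYP-D3(BJ)/def2-SVP in the gas phase.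

A second starting point lies on the path itself, and from it the climb comes out as a barrier of 34.8 kcal/mol above the minimum at the reactant end of the path, in electronic energy at ωB97M-V/def2-TZVP//B3LYP-D3(BJ)/def2-SVP in the gas phase.

The path closes on a -16.0 kcal/mol reaction energy between the minima at the two ends of the path, in electronic energy at ωB97M-V/def2-TZVP//B3LYP-D3(BJ)/def2-SVP in the gas phase. The same path carries a -14.5 kcal/mol reaction energy between the minima at the two ends of the path, in electronic energy at B3LYP-D3(BJ)/def2-SVP in the gas phase. The two species show a -17.4 kcal/mol reaction energy between the reactant and the product, each at its lowest located minimum, in electronic energy at ωB97M-V/def2-TZVP//B3LYP-D3(BJ)/def2-SVP in the gas phase. The blind forecast of -18.0 kcal/mol for the reaction energy in electronic energy between the reactant and the product, each at its lowest located minimum at ωB97M-V/def2-TZVP//B3LYP-D3(BJ)/def2-SVP in the gas phase lies 0.6 kcal/mol under the calculated value and counts as a hit.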